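I start with the drawing. Here is the first molecule: `CC(=O)N[c:7]1o[cH:4][cH:3][cH:1]1`. It is a five-membered ring with one oxygen. C7 and C4 are the two carbons next to that oxygen. C7 carries the acetamido group through its nitrogen. C4 carries a hydrogen. C1 sits beside C7, C3 sits beside C4, and C1 and C3 are joined. Here is the second molecule: `COC(=O)C[CH:2]=[O:8]`. C2 and O8 are the two atoms of an aldehyde group. C2 also holds a methylene that leads to the methyl ester.

Two bonds must form, and the aldehyde can lie either way round. One way makes C7-C2 and C4-O8: `CC(=O)N[c:7]1o[cH:4][cH:3][cH:1]1.COC(=O)C[CH:2]=[O:8]>>COC(=O)C[C@@H:2]1[C@:7]2(NC(C)=O)O[C@@H:4]([CH:3]=[CH:1]2)[O:8]1`. These are the ortho paths. The other way makes C4-C2 and C7-O8: `CC(=O)N[c:7]1o[cH:4][cH:3][cH:1]1.COC(=O)C[CH:2]=[O:8]>>COC(=O)C[C@H:2]1[C@H:4]2O[C@:7](NC(C)=O)([CH:1]=[CH:3]2)[O:8]1`. These are the meta paths. Each connectivity comes as exo and as endo. That gives four paths: exo ortho, endo ortho, endo meta and exo meta. On all four, C2-O8 drops to a single bond. C7-C1 and C3-C4 drop to single bonds. C1-C3 rises to a double bond. At the transition state the reacting atoms form a ring of six atoms on each path.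

The forecaster reasoned that the acetamido group would push electron density toward C4. The forecaster argued that C2 should be the electrophilic end of the aldehyde and O8 the nucleophilic end. The forecaster judged that the best match of charges would be C4 with C2 and O8 with C7. It expected that positive charge developing at C7 would be held by both the nitrogen and the ring oxygen. The forecaster expected that both meta paths would lie below both ortho paths. It thought that the ester-bearing methylene on C2 should gain little in the endo arrangement. The forecaster expected that exo would lie slightly below endo for each connectivity.

The level is ωB97M-V/def2-TZVP//B3LYP-D3(BJ)/def2-SVP in the gas phase, the energies are given in electronic energy and a barrier is counted from the separated molecules, unless something else is named. The blind forecast that the barriers would rise in the order the exo meta path, the endo meta path, the exo ortho path and the endo ortho path holds as far as the calculation tells them apart: in rising order of the barrier in electronic energy above the separated molecules at ωB97M-V/def2-TZVP//B3LYP-D3(BJ)/def2-SVP in the gas phase: the exo meta path, 15.2 kcal/mol, and the endo meta path, 15.7 kcal/mol, about the same; the exo ortho path, 19.7 kcal/mol; the endo ortho path, 21.6 kcal/mol.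

I take the meta pair on its own. The barrier in electronic energy above the separated molecules at ωB97M-V/def2-TZVP//B3LYP-D3(BJ)/def2-SVP in the gas phase of the endo meta path and that of the exo meta path lie 0.5 kcal/mol apart, which counts as about the same. The exo meta path and the endo meta path lie too close to name a winner.

Now I open the transition states. The bond orders are of Wiberg's kind, in the IAO basis and the charges are IAO charges, at B3LYP-D3(BJ)/def2-SVP. I start with the new bonds: C4-C2 has made 68% of its change in bond order at the transition state of the exo meta path, and C7-O8 has made 31% of its change in bond order. I set the two side by side: C4-C2 is further along than C7-O8 at the transition state of the exo meta path. I turn to the endo meta path, where C4-C2 has made 71% of its change in bond order at the transition state of the endo meta path, and C7-O8 has made 34% of its change in bond order. The same comparison applies here: at the transition state of the endo meta path, C4-C2 is further along than C7-O8. The ortho paths carry the other pair of bonds. I note that C7-C2 has made 60% of its change in bond order at the transition state of the exo ortho path, and that C4-O8 has made 43% of its change in bond order. For the endo ortho path, C7-C2 has made 61% of its change in bond order at the transition state of the endo ortho path, and C4-O8 has made 44% of its change in bond order. Where do they stand along the path? The transition state is central in all four paths.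

Next I read the charges on the two ring carbons that take the new bonds. The exo meta path shows C4 with a charge of 0.02 e at the transition state of the exo meta path beside C7 with a charge of 0.40 e. The endo meta path shows C4 with a charge of 0.03 e at the transition state of the endo meta path beside C7 with a charge of 0.40 e. The exo ortho path shows C7 with a charge of 0.25 e at the transition state of the exo ortho path beside C4 with a charge of 0.18 e. The endo ortho path shows C7 with a charge of 0.25 e at the transition state of the endo ortho path beside C4 with a charge of 0.18 e.

Then I compare the aldehyde carbon across the four paths. In rising order of the charge on C2 at the transition state: the endo ortho path, 0.12 e, and the exo ortho path, 0.12 e, about the same; the endo meta path, 0.15 e, and the exo meta path, 0.15 e, about the same. I do the same for the aldehyde oxygen. In rising order of the charge on O8 at the transition state: the endo meta path, -0.55 e, and the exo meta path, -0.54 e, about the same; the exo ortho path, -0.48 e, and the endo ortho path, -0.47 e, about the same.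

Does the charge on C2 go along with the barrier here?

Among the four paths, in every pair that differs in both, the lower barrier in electronic energy above the separated molecules at ωB97M-V/def2-TZVP//B3LYP-D3(BJ)/def2-SVP in the gas phase goes with the more positive charge on C2 at the transition state; in one further pair the barrier differs though that charge does not.

And the charge on O8 at the transition state?

Among the four paths, in every pair that differs in both, the lower barrier in electronic energy above the separated molecules at ωB97M-V/def2-TZVP//B3LYP-D3(BJ)/def2-SVP in the gas phase goes with the more negative charge on O8 at the transition state; in one further pair the barrier differs though that charge does not.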